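We start with what the drawing gives us. Here are the two acyl azides, `COCC1(C(=O)N=[N+]=[N-])CC1` and `[N-]=[N+]=NC(=O)C1(c2cccc(Cl)c2)CC1`, and the labelled step for the methoxymethyl member is `COC[C:7]1([C:5](=O)[N:4]=[N+:2]=[N-:1])CC1>>COC[C:7]1([N:4]=[C:5]=O)CC1.[N:2]#[N:1]`. C7 is a cyclopropane carbon. It carries C5, the carbonyl carbon, and C5 carries the azide chain N4, N2, N1. Reading across the arrow, C7-C5 breaks, N4-N2 breaks and C7-N4 forms. C5-N4 rises to a double bond, N1-N2 rises to a triple bond, and N2 and N1 leave as dinitrogen, with an isocyanate behind. The one change is the group on C7: methoxymethyl in one member, 3-chlorophenyl in the other. It therefore sits on the very atom that loses one bond and gains another.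

What should that group do? The forecaster pictured C7 taking on a share of positive character as it slides from C5 to N4. It reasoned that a ring attached directly to C7 could support that charge by conjugation. It thought the meta chlorine would pull some density from the ring, but it reasoned that the ring would remain a respectable donor toward C7. The forecaster judged the ether oxygen to be mainly inductively withdrawing. The methoxymethyl group would offer no conjugative help and would slightly destabilise positive charge at C7. The forecaster concluded that the 3-chlorophenyl member should have the lower barrier. It reasoned that the shared cyclopropane framework should keep the gap limited, and it guessed a figure for that gap.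

Barriers are counted from the reactant at its lowest located minimum; unless something else is named they are given in electronic energy, in the gas phase, at ωB97M-V/def2-TZVP//B3LYP-D3(BJ)/def2-SVP. On the direction, the blind forecast that the 3-chlorophenyl member would have the lower barrier holds: the barrier in electronic energy above the reactant at its lowest located minimum at ωB97M-V/def2-TZVP//B3LYP-D3(BJ)/def2-SVP in the gas phase for the methoxymethyl member, 32.3 kcal/mol, is higher than that for the 3-chlorophenyl member, 30.6 kcal/mol. The blind forecast of 2.5 kcal/mol for the gap by which the 3-chlorophenyl member would lie below the other, both barriers taken in electronic energy above the reactant at its lowest located minimum at ωB97M-V/def2-TZVP//B3LYP-D3(BJ)/def2-SVP in the gas phase, came out 0.8 kcal/mol too large, which counts as a hit. Setting the two members side by side, the barrier in electronic energy above the reactant at its lowest located minimum at ωB97M-V/def2-TZVP//B3LYP-D3(BJ)/def2-SVP in the gas phase of the 3-chlorophenyl member lies 1.7 kcal/mol below that of the methoxymethyl member.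

Now we look inside each transition state. The charges are IAO charges and the bond orders are of Wiberg's kind, in the IAO basis, at B3LYP-D3(BJ)/def2-SVP. The transition state is early in both members. We begin at C7, the atom with the group on it, and ask about the new bond to N4. At the transition state of the methoxymethyl member, C7-N4 is less advanced than N4-N2, and at the transition state of the 3-chlorophenyl member, C7-N4 is less advanced than N4-N2. Then we turn to C7-C5, the other bond at that atom. At the transition state of the methoxymethyl member, N4-N2 is further along than C7-C5, and at the transition state of the 3-chlorophenyl member, C7-C5 is less advanced than N4-N2. Across the pair, the two members are about the same in the share of its change in bond order that C7-N4 has made, the share of its change in bond order that C7-C5 has made, the share of its change in bond order that N4-N2 has made, the charge on C7, the charge on C5, the charge on N4 and the charge on N2, all at the transition state.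

What about the far end of the step, with the isocyanate and dinitrogen apart? There, the reaction energy in electronic energy between the separate, relaxed molecules of the two sides at ωB97M-V/def2-TZVP//B3LYP-D3(BJ)/def2-SVP in the gas phase for the methoxymethyl member, -51.2 kcal/mol, is lower than that for the 3-chlorophenyl member, -50.0 kcal/mol. We close by returning to the barriers on the geometry's own footing, where the barrier in electronic energy above the reactant at its lowest located minimum at B3LYP-D3(BJ)/def2-SVP in the gas phase for the methoxymethyl member, 41.2 kcal/mol, is higher than that for the 3-chlorophenyl member, 38.3 kcal/mol.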